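`O=C1C[C:8]2(O[CH2:6]2)[CH2:4]1`

The bonds that change here lie in a ring of four atoms: C4, H4, C6 and C8. C4 carries H4, C4 is bonded to C8, C8 is bonded to C6, and the ring closes across the gap between C6 and H4.

The starting material is `O=C1CC2(CO2)C1`, with labels `O=C1C[C:8]2(O[CH2:6]2)[CH2:4]1`. It is a cyclobutanone with an epoxide joined to it at one shared carbon, and that shared carbon is C8. C6 is the methylene carbon of the epoxide, held by C8 on one side and by the oxygen on the other. C4 is a methylene carbon of the cyclobutanone ring, placed between C8 and the carbonyl carbon. The product is `COC1=CC(=O)C1`, with labels `O=C1C[C:8](O[CH3:6])=[CH:4]1`. The epoxide is gone, C6 has become the carbon of a methoxy group, and the cyclobutanone ring now holds a double bond.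

Reading one drawing against the other gives the list of changes. C4-H4 breaks. C8-C6 breaks, and this opens the epoxide while C6 stays on the oxygen. C6-H4 forms, and this turns the methylene group into a methyl group. C8-C4 rises to a double bond. The whole reaction is `O=C1C[C:8]2(O[CH2:6]2)[CH2:4]1>>O=C1C[C:8](O[CH3:6])=[CH:4]1`.

Three things are open. Where on the path does the transition state lie? How far has each of the three bonds come when the molecule is there? And how high is the climb?

Two conventions come in at this point. For the energies, the level is B3LYP-D3(BJ)/def2-SVP in the gas phase and the energies are given in electronic energy, unless something else is named; a barrier is counted from the minimum at the reactant end of the path. For the bonds, by bond order is meant the Wiberg bond order in the IAO basis, by charge the IAO charge.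

On the shape of the route, the path has a single stage. The place to look is the top, with attention on where H4 stands between its two carbons and on what holds C6 to C8: at 44% of the stretch of the path in which the bonds change the electronic energy at B3LYP-D3(BJ)/def2-SVP in the gas phase is 83.0 kcal/mol above the minimum at the reactant end of the path, with C6-H4 at 1.59 Å (bond order 0.19), C4-H4 at 1.59 Å (0.19), C8-C6 at 1.70 Å (0.47). As for the location, judged by how far the bond changes have come, the transition state is central.

How do the three changes compare at that point? For the two bonds to hydrogen, at the transition state, C4-H4 is further along than C6-H4. For the epoxide bond against the bond that H4 leaves, at the transition state, C8-C6 is less advanced than C4-H4. For the remaining pair, C8-C6 is further along than C6-H4 at the transition state.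

Now the height. The path's own top corresponds to a barrier of 83.0 kcal/mol in electronic energy above the minimum at the reactant end of the path at B3LYP-D3(BJ)/def2-SVP in the gas phase. A single-point energy on the same geometries yields a barrier of 86.0 kcal/mol in electronic energy above the minimum at the reactant end of the path at ωB97M-V/def2-TZVP//B3LYP-D3(BJ)/def2-SVP in the gas phase.

What is left is the far side of the hill. The things to look at there are the new methyl group, the distance from H4 back to C4, and the gap that has opened between C8 and C6. Close to the product end, at 94% of the stretch of the path in which the bonds change the electronic energy at B3LYP-D3(BJ)/def2-SVP in the gas phase is 31.9 kcal/mol above the minimum at the reactant end of the path, with C6-H4 at 1.10 Å (bond order 0.86), C4-H4 at 2.32 Å (0.00), C8-C6 at 1.89 Å (0.10).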